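Let us start with what the board shows, and write the reaction as drawn: `O=C(C(F)(F)F)[C:9]#[N+:7][S-:1].CCN(C)[C:5]#[N:8]>>CCN(C)[c:5]1[s:1][n:7][c:9](C(=O)C(F)(F)F)[n:8]1`. In the first partner, C9 carries a carbonyl group, and that carbonyl carbon carries a trifluoromethyl group. C9 is triple-bonded to N7, N7 bears the formal positive charge, and it is bonded to S1, which bears the formal negative charge. So this partner offers a chain of three atoms, C9, N7 and S1, and the carbonyl group hangs on its carbon terminus. In the second partner, C5 carries a nitrogen that bears an ethyl group and a methyl group, and C5 is triple-bonded to N8. N8 stands at the open end of that triple bond.

As drawn, from left to right, this step is a 1,3-dipolar cycloaddition of a nitrile sulfide to a nitrile.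

Two bonds form: C9-N8 and S1-C5. Each ties a terminus of the chain to an atom of the triple bond in the second partner. C9-N7 and N8-C5 are drawn triple on the left of the arrow and stand inside the ring on the right. That ring has five members: one sulfur, two nitrogens and two carbons. The carbonyl group and the amino nitrogen stay outside it, each on one of the ring carbons.

Before any number goes up, we fix our terms: what follows is electronic energy at B3LYP-D3(BJ)/def2-SVP in the gas phase wherever nothing else is named, with each barrier counted from the complex of the two partners. For the bonds, by bond order is meant the Wiberg bond order in the IAO basis, by charge the IAO charge.

How high is the pass from the complex to the transition state? The calculation gives a barrier of 12.2 kcal/mol in electronic energy above the complex of the two partners at B3LYP-D3(BJ)/def2-SVP in the gas phase. Beside it stands a barrier of 13.5 kcal/mol in electronic energy above the complex of the two partners at ωB97M-V/def2-TZVP//B3LYP-D3(BJ)/def2-SVP in the gas phase.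

Where does the transition state lie on the way? The transition state comes at 22% of the stretch of the path in which the bonds change. And how far have the bond changes come there? Judged by how far the bond changes have come at the transition state, 19% on average (under 40% early, over 60% late), the transition state is early; the per cent of the stretch says where it lies on the way, which is another measure. Which of the two new bonds has come further at that point? At the transition state, C9-N8 is further along than S1-C5.

Do the two bonds change together or one after the other? Along the path C9-N8 changes before S1-C5. The path has a single stage.

Let us watch C9-N8 and S1-C5 along the stretch. At 51% of the stretch of the path in which the bonds change the electronic energy at B3LYP-D3(BJ)/def2-SVP in the gas phase is 2.4 kcal/mol below the complex of the two partners, with C9-N8 at 1.44 Å (bond order 1.01), S1-C5 at 2.84 Å (0.31). S1 and C5 are the atoms to look at next. At 98% of that stretch the energy is -35.1 kcal/mol, with C9-N8 at 1.37 Å (bond order 1.21), S1-C5 at 1.92 Å (0.97). The point at 98% of that stretch is not the path's end: its energy stands 16.4 kcal/mol above the minimum at the product end of the path. The calculation finds a -51.5 kcal/mol reaction energy in electronic energy between the minima at the two ends of the path at B3LYP-D3(BJ)/def2-SVP in the gas phase. For steps of this kind the more reliable ωB97M-V/def2-TZVP puts the reaction energy about 8 kcal/mol lower than B3LYP-D3(BJ)/def2-SVP does, which would make it about -60 kcal/mol for this step.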